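`C[C@@:5]1([CH:8]=O)[CH:6]=[CH:1][CH:4]=[C:2]1C1CCCC1>>C[C:5]1=[CH:6][CH:1]=[CH:4][C@:2]1(C1CCCC1)[CH:8]=O`

`COc1ccccc1[C:2]1=[CH:4][CH:1]=[CH:6][C@@:5]1(C)[CH:8]=O>>COc1ccccc1[C@:2]1([CH:8]=O)[CH:4]=[CH:1][CH:6]=[C:5]1C`

The two reactions drawn here belong to one class: read from left to right, each is a [1,5]-sigmatropic shift of an acyl group around a cyclopentadiene ring.

Same in both: a cyclopentadiene ring of five carbons, with a methyl group and a formyl group on its one saturated carbon. That saturated carbon is C5, and the formyl carbon is C8. Going round the ring from C5 the atoms are C6, C1, C4 and C2, and C2 is bonded back to C5. In the reactants the drawn ring double bonds are C1-C6 and C2-C4.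

The bond changes are the same for the cyclopentyl member and the 2-methoxyphenyl member. C8-C2 forms and C8-C5 breaks, so the formyl group shifts from C5 to its ring neighbour C2. C5-C6 rises to a double bond. C4-C1 rises to a double bond. C2-C4 drops to a single bond. C1-C6 drops to a single bond.

The one thing changed between the two is the group on C2. The cyclopentyl member carries a cyclopentyl group there; the 2-methoxyphenyl member carries a benzene ring with a methoxy group on the ortho carbon, next to the point of attachment. C2 is the atom that gains the new bond, so the varied group sits directly on a reacting atom.

Each product is again a cyclopentadiene. C2 is now the saturated ring carbon, holding the formyl group and the varied group, and C5 is a double-bonded ring carbon holding the methyl group.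

Either member's barrier starts from the reactant at its lowest located minimum; two barriers that lie 1.0 kcal/mol or less apart count as too close to call; both kinds of energy are asked on one set of geometries, optimised at B3LYP-D3(BJ)/def2-SVP, with the harmonic frequencies from there; all barriers here come from one level, B3LYP-D3(BJ)/def2-SVP, in the gas phase; 298.15 K and 1 atm, ideal gas, are the conditions of the free energies.

The cyclopentyl member comes to a barrier of 13.8 kcal/mol in electronic energy, the 2-methoxyphenyl member to one of 17.7 kcal/mol: the cyclopentyl member has the lower one, by 3.9 kcal/mol.

In free energy one finds a barrier of 13.5 kcal/mol for the cyclopentyl member and of 16.9 kcal/mol for the 2-methoxyphenyl member; the cyclopentyl member's is the lower by 3.4 kcal/mol.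

The change from electronic energy to free energy moves the cyclopentyl member's barrier by -0.3 kcal/mol and the 2-methoxyphenyl member's by -0.8 kcal/mol; the 2-methoxyphenyl member's barrier less the cyclopentyl member's makes a gap of +3.9 kcal/mol before the change and of +3.4 kcal/mol after, a move of 0.5 kcal/mol.

With 155 pairs of 129 reactions of this class counted, the sizes of the moves have these medians: 0.6 kcal/mol for a barrier, 0.5 kcal/mol for a gap; for eight of ten gaps the move is 1.0 kcal/mol or less; among the 65 pairs with a called gap in electronic energy the order is the same in free energy for 55, the other way round for none and too close to call for 10; the count holds this pair too.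

For a further pair of this class, the estimate of the gap in free energy is the gap in electronic energy, to within 1.0 kcal/mol in eight cases of ten; a barrier by itself moves by 0.6 kcal/mol in the median, more than a gap (0.5 kcal/mol) but less than twice as far; none of these numbers says how accurate the harmonic treatment is.

This pair's own move of the gap, 0.5 kcal/mol, lies within the 1.0 kcal/mol of eight in ten; the pair's order holds: the cyclopentyl member has the lower barrier in electronic energy and in free energy.

How often such an estimate holds was counted on some computed cases of the class; for further cases it may hold less often.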